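Notes to self on the rearrangement `C#[C:1][O:4]/[CH:5]=[NH+:6]\[C-:7](C)C>>C#[C:1][C:7](C)(C)[NH:6][CH:5]=[O:4]`. Bonds to track: C7-C1 forms and C1-O4 breaks. Those are the two that the drawing shows outright. C7 is the carbon carrying the two methyl groups and the formal negative charge. C1 is the alkyne carbon attached to O4. Between them runs the chain O4, C5, N6, with the formal positive charge on N6.

The reactant is `C#[C:1][O:4]/[CH:5]=[NH+:6]\[C-:7](C)C` and the product is `C#[C:1][C:7](C)(C)[NH:6][CH:5]=[O:4]`. In the product the ethynyl group has left the oxygen and sits on the carbon with the two methyl groups. N6 keeps its hydrogen, and O4 ends up as the oxygen of a formyl group on nitrogen. The formal charges of the reactant are gone in the product as drawn. In the drawings C5-O4 rises to a double bond. The link between C5 and N6, drawn double in the reactant, is drawn single in the product.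

Questions I want answered as I walk the path. Does the shift of the ethynyl group stop at an intermediate on the way? Where on the path does the transition state lie? How high is it? How long are C7-C1 and C1-O4 near the top, and how long are they at the end of the stretch?

Conventions, so that I do not mix things up when I reread this: energies are given in electronic energy at B3LYP-D3(BJ)/def2-SVP in the gas phase, unless something else is named, and a barrier is counted from the minimum at the reactant end of the path. Also, the bond orders are of Wiberg's kind, in the IAO basis.

On the question of an intermediate, the path runs in one stage. That leaves a single saddle point to locate.

For its place, the transition state comes at 20% of the stretch of the path in which the bonds change. In terms of the bonds themselves, judged by how far the bond changes have come, the transition state is early.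

Now the height. At the saddle point the calculation finds a barrier in electronic energy above the minimum at the reactant end of the path at B3LYP-D3(BJ)/def2-SVP in the gas phase that comes to 18.0 kcal/mol. A single-point energy on the same geometry yields a barrier in electronic energy above the minimum at the reactant end of the path at ωB97M-V/def2-TZVP//B3LYP-D3(BJ)/def2-SVP in the gas phase that comes to 19.7 kcal/mol.

Next, the geometry just past the top. What to look at there is the gap between C7 and the alkyne carbon C1, and the length of the bond that still ties C1 to O4. In the computed path, 24% into the stretch of the path in which the bonds change, the electronic energy at B3LYP-D3(BJ)/def2-SVP in the gas phase stands at 17.8 kcal/mol above the minimum at the reactant end of the path; C7-C1 is 2.26 Å long (bond order 0.30), C1-O4 is 1.40 Å long (0.95).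

For each of the two bonds there is also a midpoint of its own change. C7-C1 is half changed at 38% of the stretch of the path in which the bonds change. C1-O4 is half changed at 56% of that stretch.

What remains is the product end. Things to check there: the distance from C7 to C1, the distance from C1 to O4, what is left of the bond order between C1 and O4, and where the energy stands relative to the starting minimum. At the close of the stretch, 100% into the stretch of the path in which the bonds change, the electronic energy at B3LYP-D3(BJ)/def2-SVP in the gas phase stands at 45.1 kcal/mol below the minimum at the reactant end of the path; C7-C1 is 1.53 Å long (bond order 0.99), C1-O4 is 2.09 Å long (0.10).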